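Student: When somebody quotes "the barrier" of this step, which number do they mean?

Tutor: Let us begin with the structures, `C1C[N+:6]([O-:8])=[CH:9]C1.C[C:4](C)=[N:1]C(F)(F)F>>C[C:4]1(C)[C@@H:9]2CCC[N:6]2[O:8][N:1]1C(F)(F)F`. On the left, C9 carries one hydrogen and lies in a five-membered ring. It is doubly bonded to N6, and N6 also holds O8, which bears the negative charge. In the partner, C4 carries two methyl groups and is doubly bonded to N1, and N1 carries the trifluoromethyl group. On the right, C9-C4 and O8-N1 are new bonds, C9-N6 and C4-N1 are drawn as single bonds, and a new five-membered ring joins the old one.

The step drawn here, read from left to right, is a 1,3-dipolar cycloaddition of a nitrone to an imine. This way round is one of two ways in which these two partners could add; calculation alone does not settle which way such partners take in an experiment.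

The saddle point between these two ends is one structure on the path, yet several questions stand open before any figure means anything. Which kind of energy are we counting? Where does the count begin? How far apart do the answers lie? We need a home convention to work from. Unless something else is named, barriers are counted from the separated molecules and given in electronic energy, in the gas phase, at ωB97M-V/def2-TZVP//B3LYP-D3(BJ)/def2-SVP.

Start with the bare electronic energy, where the step has a 24.4 kcal/mol barrier above the separated molecules, in electronic energy at ωB97M-V/def2-TZVP//B3LYP-D3(BJ)/def2-SVP in the gas phase.

Now walk along the kinds of energy, keeping the same saddle point and the same zero. The next stop is a 26.8 kcal/mol barrier above the separated molecules, in electronic energy with zero-point energy at ωB97M-V/def2-TZVP//B3LYP-D3(BJ)/def2-SVP in the gas phase. After it comes a 25.6 kcal/mol barrier above the separated molecules, in enthalpy at ωB97M-V/def2-TZVP//B3LYP-D3(BJ)/def2-SVP in the gas phase. Then we reach a 41.8 kcal/mol barrier above the separated molecules, in free energy (harmonic, 1 atm) at ωB97M-V/def2-TZVP//B3LYP-D3(BJ)/def2-SVP in the gas phase.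

The treatment of low modes after Grimme places the entropy of each vibration between that of a harmonic oscillator and that of a free rotor, closer to the rotor the softer the vibration, while zero-point energy and enthalpy stay harmonic. With that treatment the step shows a 41.8 kcal/mol barrier above the separated molecules, in free energy (low modes after Grimme, 1 atm) at ωB97M-V/def2-TZVP//B3LYP-D3(BJ)/def2-SVP in the gas phase.

The standard state is the last thing on our walk. Its change brings a 39.9 kcal/mol barrier above the separated molecules, in free energy (harmonic, 1 M) at ωB97M-V/def2-TZVP//B3LYP-D3(BJ)/def2-SVP in the gas phase. Under the low-mode treatment the same change brings a 39.9 kcal/mol barrier above the separated molecules, in free energy (low modes after Grimme, 1 M) at ωB97M-V/def2-TZVP//B3LYP-D3(BJ)/def2-SVP in the gas phase.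

So far each count has begun at the separated molecules. Where else can a count begin? The two partners can also sit side by side as a complex, and that minimum is a starting point of its own. From there the step has a 26.8 kcal/mol barrier above the complex of the two partners, in electronic energy at ωB97M-V/def2-TZVP//B3LYP-D3(BJ)/def2-SVP in the gas phase. Counted from the complex of the two partners the barrier in electronic energy at B3LYP-D3(BJ)/def2-SVP in the gas phase is 5.1 kcal/mol higher than counted from the separated molecules. One caution: in a basis of this size each partner borrows the other's basis functions once the two are close, which lowers the complex and the transition state by a few kcal/mol against the separated molecules (basis-set superposition). The same complex, taken in free energy with the low modes treated as above, gives a 31.2 kcal/mol barrier above the complex of the two partners, in free energy (low modes after Grimme, 1 atm) at ωB97M-V/def2-TZVP//B3LYP-D3(BJ)/def2-SVP in the gas phase.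

Where does the path lead? It ends at the bicyclic product `CC1(C)[C@@H]2CCCN2ON1C(F)(F)F`. The step has a 9.9 kcal/mol reaction energy between the minima at the two ends of the path, in electronic energy at ωB97M-V/def2-TZVP//B3LYP-D3(BJ)/def2-SVP in the gas phase. The calculation also gives a 15.5 kcal/mol reaction energy between the minima at the two ends of the path, in electronic energy at B3LYP-D3(BJ)/def2-SVP in the gas phase.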